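`Clc1ccc([C:4]#[CH:5])cc1.C[S:9][OH:3]`

The bond that has to break is O3-H3 in `C[S:9][OH:3]`. Two new bonds have to form on the alkyne `Clc1ccc([C:4]#[CH:5])cc1`, one to S9 and one to H3, and the carbons on offer are C4, which carries the ring, and C5, which carries a hydrogen. The methyl group on S9 and the chlorine on the ring are bystanders in the drawing: no bond to either changes. For anyone planning this addition, the practical question is where S9 lands, on C4 or on C5.

That gives a fork. On the sulfur at less substituted carbon path, `Clc1ccc([C:4]#[CH:5])cc1.C[S:9][OH:3]>>C[S@:9](/[CH:5]=[CH:4]/c1ccc(Cl)cc1)=[O:3]`, C5-S9 forms, C4-H3 forms and O3-H3 breaks. In that product the ring and the sulfur stand on different carbons of the double bond. On the sulfur at more substituted carbon path, `Clc1ccc([C:4]#[CH:5])cc1.C[S:9][OH:3]>>C[S@@:9]([C:4](c1ccc(Cl)cc1)=[CH2:5])=[O:3]`, C4-S9 forms, C5-H3 forms and O3-H3 breaks. In that product the ring and the sulfur share one carbon, and the other carbon is a methylene end. In both drawings O3 stays on S9, and H3 takes the carbon that S9 leaves open.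

How high is the barrier on each path, and what separates the two transition states? Each path has one transition state to look at. For the bookkeeping on bonds and atoms, by bond order is meant the Wiberg bond order in the IAO basis, by charge the IAO charge, at B3LYP-D3(BJ)/def2-SVP. Where do the two saddle points stand on the way from the starting molecules to the products? In the calculation, the transition state is early in both paths. On overall progress, the two paths are about the same in the mean share of their change in bond order that the three forming and breaking bonds have made, the charge on O3 and the charge on H3, all at the transition state. Now take the hydrogen on its way from oxygen to carbon. At the transition state of the sulfur at more substituted carbon path, O3-H3 and C5-H3 are about equally far along, and O3-H3 and C4-H3 are about equally far along at the transition state of the sulfur at less substituted carbon path.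

Next come the heights. For these, energies are given in electronic energy at ωB97M-V/def2-TZVP//B3LYP-D3(BJ)/def2-SVP in the gas phase and a barrier is counted from the separated molecules, unless something else is named. Both paths leave from the same two molecules, and their heights can be set side by side. Going from the sulfur at more substituted carbon path to the sulfur at less substituted carbon path raises the barrier in electronic energy above the separated molecules at ωB97M-V/def2-TZVP//B3LYP-D3(BJ)/def2-SVP in the gas phase by 2.2 kcal/mol, from 12.5 kcal/mol to 14.7 kcal/mol. The sulfur at more substituted carbon path is favoured over the sulfur at less substituted carbon path, of the paths computed.

What about the far end of each path, the two isomeric products? Here the reaction energy in electronic energy between the separate, relaxed molecules of the two sides at ωB97M-V/def2-TZVP//B3LYP-D3(BJ)/def2-SVP in the gas phase on the sulfur at more substituted carbon path, -31.2 kcal/mol, and that on the sulfur at less substituted carbon path, -31.2 kcal/mol, are about the same.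

Back at the saddle points, how evenly do the bond changes run on each path? The synchronicity at the transition state of the sulfur at more substituted carbon path, 0.96, is larger than that at the transition state of the sulfur at less substituted carbon path, 0.89. And how does the charge lie on the reacting atoms? Start with the sulfur: the charge on S9 at the transition state of the sulfur at more substituted carbon path, 0.61 e, is more negative than that at the transition state of the sulfur at less substituted carbon path, 0.64 e. On the two alkyne carbons the calculation has a charge of -0.34 e on C5 at the transition state of the sulfur at more substituted carbon path and a charge of -0.03 e on C4. The other path shows a charge of -0.18 e on C4 at the transition state of the sulfur at less substituted carbon path and a charge of -0.22 e on C5.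

One further reading comes from the method used for the geometries, and there the barrier in electronic energy above the separated molecules at B3LYP-D3(BJ)/def2-SVP in the gas phase on the sulfur at less substituted carbon path, 9.2 kcal/mol, is higher than that on the sulfur at more substituted carbon path, 6.3 kcal/mol.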